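I make molecules for a living, so I start with the drawing. The step is `C[Si](C)(C)[C@H:4]1[C:2](=O)[CH:3]=[C:8]1CC#N>>C[Si](C)(C)/[CH:4]=[C:8](\CC#N)[CH:3]=[C:2]=O`. In the four-membered ring of the reactant, a trimethylsilyl group sits on C4 and a cyanomethyl group sits on C8. C2 is the carbonyl carbon and stands next to C4, while C3 carries a hydrogen and stands next to C8. C4 is bonded to both C2 and C8, and the ring double bond runs between C3 and C8.

Now compare the two sides. The ring is gone on the right, so C2-C4 breaks. C2-C3 rises to a double bond, C8-C4 rises to a double bond, and C3-C8 drops to a single bond. The silicon group stays on C4 and the cyanomethyl group stays on C8.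

As drawn, from left to right, this step is an electrocyclic ring opening of a cyclobutenone to a vinylketene.

The saddle point and the minima on both sides were optimised at B3LYP-D3(BJ)/def2-SVP, and each other level here is a single point on those geometries. How high is the barrier to opening this ring? And when a paper quotes one number for a step like this, how far does that number differ from one level to the next?

What follows is electronic energy at B3LYP-D3(BJ)/def2-SVP in the gas phase wherever nothing else is named, with each barrier counted from the reactant at its lowest located minimum. I want the differences between levels in front of me, and the barriers after them. Start with the dispersion term: at B3LYP-D3(BJ)/def2-SVP, in electronic energy, the D3(BJ) dispersion term moves the barrier, counted from the reactant at its lowest located minimum, by 0.8 kcal/mol, which counts as about the same. Next, in electronic energy in the gas phase, the change from B3LYP-D3(BJ)/def2-SVP to B3LYP-D3(BJ)/6-31G(d)//B3LYP-D3(BJ)/def2-SVP moves the barrier, counted from the reactant at its lowest located minimum, by 0.2 kcal/mol, which counts as about the same. Of the two levels that remain, take this one: in electronic energy in the gas phase, the change from B3LYP-D3(BJ)/def2-SVP to ωB97M-V/def2-TZVP//B3LYP-D3(BJ)/def2-SVP raises the barrier, counted from the reactant at its lowest located minimum, by 2.4 kcal/mol. And for the other, in electronic energy in the gas phase, the change from B3LYP-D3(BJ)/def2-SVP to ωB97X-D/def2-TZVP//B3LYP-D3(BJ)/def2-SVP raises the barrier, counted from the reactant at its lowest located minimum, by 2.8 kcal/mol.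

As for the barriers themselves, keeping the structures of the saddle point and of the minima on both sides as B3LYP-D3(BJ)/def2-SVP gave them, the barrier in electronic energy above the reactant at its lowest located minimum in the gas phase is 25.2 kcal/mol at B3LYP-D3(BJ)/def2-SVP, 24.4 kcal/mol at B3LYP/def2-SVP, 25.4 kcal/mol at B3LYP-D3(BJ)/6-31G(d), 27.6 kcal/mol at ωB97M-V/def2-TZVP and 28.0 kcal/mol at ωB97X-D/def2-TZVP.

What do the two sides of the step come to, ring against open chain? The calculation puts them at a -1.6 kcal/mol reaction energy in electronic energy between the separate, relaxed molecules of the two sides at B3LYP-D3(BJ)/def2-SVP in the gas phase. Next come a -2.2 kcal/mol reaction energy in electronic energy between the separate, relaxed molecules of the two sides at B3LYP/def2-SVP//B3LYP-D3(BJ)/def2-SVP in the gas phase and a -1.1 kcal/mol reaction energy in electronic energy between the separate, relaxed molecules of the two sides at B3LYP-D3(BJ)/6-31G(d)//B3LYP-D3(BJ)/def2-SVP in the gas phase. The remaining two are a -0.1 kcal/mol reaction energy in electronic energy between the separate, relaxed molecules of the two sides at ωB97M-V/def2-TZVP//B3LYP-D3(BJ)/def2-SVP in the gas phase and a 0.2 kcal/mol reaction energy in electronic energy between the separate, relaxed molecules of the two sides at ωB97X-D/def2-TZVP//B3LYP-D3(BJ)/def2-SVP in the gas phase.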